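The first thought on seeing `C[CH:4]=[N+:8]=[N-:7].C[C:5](C)=[CH:1]C1CC1>>C[C@H:4]1[N:8]=[N:7][C:5](C)(C)[C@H:1]1C1CC1` goes to the ring that this drawing closes. As drawn, from left to right, this step is a 1,3-dipolar cycloaddition of a diazo compound to an alkene. Partner A is `C[CH:4]=[N+:8]=[N-:7]`, which bears C4, N7 and N8, and partner B is `C[C:5](C)=[CH:1]C1CC1`, which bears C1 and C5.

What must change in the structures? C4 carries a methyl group, C5 carries two methyl groups, and C1 carries a cyclopropyl group. C4-C1 and N7-C5 are the two new bonds. C4-N8 drops to a single bond, and C1-C5 drops to a single bond. The ring of the product holds five atoms: C4, N8, N7, C5 and C1.

How high should the barrier be? The forecaster reasoned that the diazo compound would act as a nucleophilic dipole and donate into the alkene. It reasoned that three alkyl groups on the alkene would make it electron-rich and weaken that donation. The forecaster argued that the methyl groups at C5 and C4 should push the barrier up as well. It expected some help from the cyclopropyl group, which should stabilise developing charge at C1. The forecaster concluded that the barrier would stand somewhat above that of a simple unsubstituted alkene.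

How long should the two forming bonds be at the transition state? The forecaster expected C4-C1 to be the shorter forming bond. It reasoned that C1 would be the easier alkene carbon to reach. It expected N7 to stay at a noticeably longer distance from the fully substituted C5.

And the look of the transition state? Both distances should remain beyond their final values. The forecaster pictured both partners as only partly pyramidalised. It concluded that the transition state would sit neither early nor late but in the middle of the path.

What does the path look like in the calculation? The path runs in one stage, and the saddle point has a single imaginary frequency of 452i cm-1. C4-C1 makes up 58% of the stretching of the two forming bonds in the imaginary mode, and N7-C5 makes up 42% of the stretching of the two forming bonds in the imaginary mode.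

How high is the climb? Energies are given in electronic energy at ωB97M-V/def2-TZVP//B3LYP-D3(BJ)/def2-SVP in the gas phase and a barrier is counted from the complex of the two partners, unless something else is named. For the step as drawn the calculation gives a barrier of 21.3 kcal/mol at ωB97M-V/def2-TZVP//B3LYP-D3(BJ)/def2-SVP in the gas phase, in electronic energy, above the complex of the two partners. The blind forecast of 22.0 kcal/mol for the barrier in electronic energy above the complex of the two partners at ωB97M-V/def2-TZVP//B3LYP-D3(BJ)/def2-SVP in the gas phase proved 0.7 kcal/mol too high, which counts as a hit.

What do the partners pay to reach the saddle point? The electronic distortion energy of partner A at B3LYP-D3(BJ)/def2-SVP in the gas phase, 19.2 kcal/mol, is larger than that of partner B, 9.8 kcal/mol. Against that stands an electronic interaction energy of -15.5 kcal/mol between the two distorted partners at the transition state at B3LYP-D3(BJ)/def2-SVP in the gas phase. The far end of the path carries a -36.9 kcal/mol reaction energy at ωB97M-V/def2-TZVP//B3LYP-D3(BJ)/def2-SVP in the gas phase, in electronic energy, between the minima at the two ends of the path.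

Where do the forming bonds stand? The closed ring has C4-C1 measuring 1.55 Å at the product end of the path, and the optimised saddle point has C4-C1 measuring 2.30 Å at the transition state. The forecast of 2.22 Å for C4-C1 proved 0.08 Å too short, which counts as a hit. At the other end of the dipole, the closed ring has N7-C5 measuring 1.50 Å at the product end of the path, and the saddle point has N7-C5 measuring 2.26 Å at the transition state. The forecast of 2.55 Å for N7-C5 proved 0.29 Å too long.

Now the look of the transition state. Charges are IAO charges and bond orders are Wiberg bond orders in the IAO basis, at B3LYP-D3(BJ)/def2-SVP. The saddle point shows C4-C1 with a bond order of 0.33 at the transition state and N7-C5 with a bond order of 0.28. The two bonds that drop from double to single stand at C4-N8 with a bond order of 1.28 and C1-C5 with a bond order of 1.52. C4-C1 has made 34% of its change in bond order, and N7-C5 has made 30% of its change in bond order. On average the two forming bonds stand at 32% of their change in bond order. C4-C1 and N7-C5 are about equally far along at the transition state. The blind forecast that the transition state would be central does not hold: this is an early transition state.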